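Which bonds change in this step, `[CH2:6]=[CH:9]CN(c1nccc(OCCOC)[c:7]1)C(c1nc(-c2nncn2C(C)C)sc1)=O>>n1c(n(C(C)C)cn1)-c1scc(C(=O)N2C[C@@H:9]([CH2:6])[c:7]3c2nccc3OCCOC)n1`? C9-C7 has to form, and C6-C9 turns into a single bond. In the drawing, no bond breaks. The reaction is a five-membered ring closure by an aryl radical on an allyl group.

Now look at what surrounds the reacting atoms. C7 is the radical carbon of the pyridine ring. One of its ring neighbours carries the methoxyethoxy chain, and the other carries the amide nitrogen. That nitrogen also bears the allyl group and a carbonyl group on a thiazole ring, and the thiazole carries a triazole with an isopropyl group. Which alkene carbon does C7 meet? It meets C9, the inner one, bonded to the methylene on nitrogen. C6 is the terminal methylene, and in the product it carries the unpaired electron.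

So what do you ask of the transition state? How far apart are C9 and C7 there, and how long is C6-C9? You find a C9-C7 length of 2.29 Å at the saddle point, next to C6-C9 measuring 1.35 Å at the saddle. For comparison, you have C6-C9 at 1.33 Å in the path's first minimum and C6-C9 measuring 1.48 Å at the end of the path. Then comes C9-C7 measuring 1.52 Å at the product end of the path.

How high is the barrier, and where does the step end? For these questions, the scale is gas-phase electronic energy, from the minimum on the reactant side. Both energies and geometries rest on the neural network potential OrbMol v2. The calculation gives a barrier that comes to 1.5 kcal/mol. For the whole step you have a reaction energy that comes to -34.4 kcal/mol from one end of the path to the other. The barrier belongs to one starting conformer. The potential was fitted to ωB97M-V with def2-TZVPD.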